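`C[C:3]1(C)[C:8](=O)[O:4][C@@H:9]1c1ccncc1>>C[C:3](C)=[CH:9]c1ccncc1.O=[C:8]=[O:4]`

`COc1ccccc1[C@H:9]1[O:4][C:8](=O)[C:3]1(C)C>>COc1ccccc1[CH:9]=[C:3](C)C.O=[C:8]=[O:4]`

Each of the two reactions drawn here, read from left to right, is a loss of carbon dioxide from a beta-lactone ([2+2] cycloreversion to an alkene).

The 4-pyridyl member and the 2-methoxyphenyl member start from the same four-membered lactone ring, built from three carbon atoms and one oxygen atom. Around this ring the atoms run C3, C8, O4, C9, and C9 is joined back to C3. C8 is the carbonyl carbon, and its carbonyl oxygen stands outside the ring. O4 is the ring oxygen, bonded to both C8 and C9. C3 carries two methyl groups, and C9 carries one hydrogen and an aromatic ring.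

In both reactions C3-C8 and C9-O4 break; these are opposite sides of the ring. C3-C9 rises to a double bond. O4-C8 rises to a double bond as well.

The one group that is changed is the aromatic ring on C9, an atom that loses its bond to O4. The group therefore sits directly on a reacting atom. In the 4-pyridyl member it is a pyridine ring, joined to C9 through the carbon opposite the ring nitrogen. In the 2-methoxyphenyl member it is a benzene ring with a methoxy group on the carbon next to the point of attachment.

Each reaction gives carbon dioxide, which holds C8, O4 and the carbonyl oxygen. The second product is an alkene, with C3 and its two methyl groups doubly bonded to C9, which keeps its hydrogen and its aromatic ring.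

The geometries come from B3LYP-D3(BJ)/def2-SVP for both levels; all barriers here are electronic energies in the gas phase; the two barriers have the same kind of zero: the reactant at its lowest located minimum; no lower barrier is named where the two lie within 1.0 kcal/mol.

The barriers at B3LYP/def2-SVP are 40.0 kcal/mol for the 4-pyridyl member and 37.5 kcal/mol for the 2-methoxyphenyl member: the two lie 2.5 kcal/mol apart, and the 2-methoxyphenyl member has the lower barrier.

At B3LYP-D3(BJ)/def2-SVP the calculation gives 39.3 kcal/mol for the 4-pyridyl member and 37.2 kcal/mol for the 2-methoxyphenyl member; the gap is 2.1 kcal/mol, and the lower barrier is the 2-methoxyphenyl member's.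

Between B3LYP/def2-SVP and B3LYP-D3(BJ)/def2-SVP the two barriers move by -0.7 kcal/mol (the 4-pyridyl member) and -0.3 kcal/mol (the 2-methoxyphenyl member); with its sign, as the 2-methoxyphenyl member's barrier less the 4-pyridyl member's, the gap reads -2.5 kcal/mol and then -2.1 kcal/mol: a move of 0.4 kcal/mol.

Taking the counted pairs of the class together, 196 pairs of 106 reactions, a barrier's move has a median size of 0.7 kcal/mol, a gap's move one of 0.2 kcal/mol, and eight of ten gaps move by no more than 0.4 kcal/mol; of the 147 pairs whose gap is called at B3LYP/def2-SVP, the order at B3LYP-D3(BJ)/def2-SVP is the same in 144, the reverse in none and too close to call in 3; this pair is one of those counted.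

As for a further pair of this class, what the gap is at B3LYP/def2-SVP serves as the estimate at B3LYP-D3(BJ)/def2-SVP, and eight of ten stay within 0.4 kcal/mol of that; the barriers themselves move at least twice as far: 0.7 kcal/mol in the median against 0.2 kcal/mol; the 0.4 kcal/mol comes from the spread of the gaps' moves and says nothing of the error of either level.

This pair's gap moves by 0.4 kcal/mol, within the allowance of 0.4 kcal/mol; and the order stands: the lower barrier is the 2-methoxyphenyl member's at B3LYP/def2-SVP and at B3LYP-D3(BJ)/def2-SVP.

How often such an estimate holds was counted on some computed cases of the class; for further cases it may hold less often.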